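Here is the step I have to think through: `N#Cc1ccc([N:8]2[CH2:4][C:1]2(C#N)C#N)cc1>>N#Cc1ccc([N+:8](=[CH2:4])[C-:1](C#N)C#N)cc1`. C1-C4 breaks. N8-C4 rises to a double bond. The reactant holds a three-membered ring, and the product has an open chain. On the right, N8 bears a formal positive charge and C1 a formal negative one. C1 carries both cyano groups on each side, and N8 keeps its aryl ring with the cyano group.

The step drawn here, read from left to right, is a ring opening of an aziridine to an azomethine ylide.

The saddle point and the minima on both sides were optimised at B3LYP-D3(BJ)/def2-SVP. Every other level I use is a single point on those geometries. Two questions, then. How high is the barrier at each level? How far does each level stand from the level of the geometry?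

One convention before any energy: energies are given in electronic energy at B3LYP-D3(BJ)/def2-SVP in the gas phase, unless something else is named, and a barrier is counted from the reactant at its lowest located minimum. I start from the level of the geometry itself. The computed starting point is a barrier of 25.1 kcal/mol in electronic energy above the reactant at its lowest located minimum at B3LYP-D3(BJ)/def2-SVP in the gas phase.

Now I keep the functional and swap the basis set. That single point yields a barrier of 26.5 kcal/mol in electronic energy above the reactant at its lowest located minimum at B3LYP-D3(BJ)/6-31G(d)//B3LYP-D3(BJ)/def2-SVP in the gas phase. Next I go back to the original basis set and change the functional. Here the calculation arrives at a barrier of 28.8 kcal/mol in electronic energy above the reactant at its lowest located minimum at PBE0-D3(BJ)/def2-SVP//B3LYP-D3(BJ)/def2-SVP in the gas phase. Then come two levels that share a triple-zeta basis set. The first of them gives a barrier of 33.5 kcal/mol in electronic energy above the reactant at its lowest located minimum at M06-2X/def2-TZVP//B3LYP-D3(BJ)/def2-SVP in the gas phase. The second comes out with a barrier of 31.9 kcal/mol in electronic energy above the reactant at its lowest located minimum at ωB97X-D/def2-TZVP//B3LYP-D3(BJ)/def2-SVP in the gas phase.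

What about the two ends of the step, the ring and the open form? I take the levels in the same order. The geometry's own level has a reaction energy in electronic energy between the separate, relaxed molecules of the two sides at B3LYP-D3(BJ)/def2-SVP in the gas phase that comes to 0.8 kcal/mol. With the swapped basis set I get a reaction energy in electronic energy between the separate, relaxed molecules of the two sides at B3LYP-D3(BJ)/6-31G(d)//B3LYP-D3(BJ)/def2-SVP in the gas phase that comes to 2.2 kcal/mol. The changed functional brings a reaction energy in electronic energy between the separate, relaxed molecules of the two sides at PBE0-D3(BJ)/def2-SVP//B3LYP-D3(BJ)/def2-SVP in the gas phase that comes to 5.8 kcal/mol. The two triple-zeta levels remain. One has a reaction energy in electronic energy between the separate, relaxed molecules of the two sides at M06-2X/def2-TZVP//B3LYP-D3(BJ)/def2-SVP in the gas phase that comes to 8.3 kcal/mol. The other has a reaction energy in electronic energy between the separate, relaxed molecules of the two sides at ωB97X-D/def2-TZVP//B3LYP-D3(BJ)/def2-SVP in the gas phase that comes to 7.3 kcal/mol.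

Back to the barrier, and to the second question. I measure each level against the geometry's own, starting with the basis-set swap. Going from B3LYP-D3(BJ)/def2-SVP to B3LYP-D3(BJ)/6-31G(d)//B3LYP-D3(BJ)/def2-SVP, in electronic energy in the gas phase, raises the barrier, counted from the reactant at its lowest located minimum, by 1.5 kcal/mol. I move on to the changed functional. Going from B3LYP-D3(BJ)/def2-SVP to PBE0-D3(BJ)/def2-SVP//B3LYP-D3(BJ)/def2-SVP, in electronic energy in the gas phase, raises the barrier, counted from the reactant at its lowest located minimum, by 3.8 kcal/mol. Two levels are left. Going from B3LYP-D3(BJ)/def2-SVP to M06-2X/def2-TZVP//B3LYP-D3(BJ)/def2-SVP, in electronic energy in the gas phase, raises the barrier, counted from the reactant at its lowest located minimum, by 8.5 kcal/mol. I finish with the last one. Going from B3LYP-D3(BJ)/def2-SVP to ωB97X-D/def2-TZVP//B3LYP-D3(BJ)/def2-SVP, in electronic energy in the gas phase, raises the barrier, counted from the reactant at its lowest located minimum, by 6.8 kcal/mol.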